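Bonds to make and break in `c1cc[c:3]([O:6]/[CH:9]=[N:1]/c2ccco2)cc1>>c1cc[c:3]([N:1](c2ccco2)[CH:9]=[O:6])cc1`: C3-N1 forms and C3-O6 breaks, which hands the phenyl carbon C3 over from oxygen to nitrogen. The reactant is an open chain of O6, C9 and N1 strung between two aromatic rings. O6 carries the phenyl ring through C3, and that ring has no other substituent. C9 is the middle atom of the chain: it bears one hydrogen, a single bond to O6 and a double bond to N1, and no carbon group at all. N1 has no hydrogen; besides C9 its one partner is a furan ring, attached through the ring carbon next to the furan oxygen, and that ring has no other substituent either. Note to self: the carbon that moves and the nitrogen that receives it sit in the same molecule, one reactant and one product, nothing added or lost. In the same step, O6-C9 rises to a double bond and C9-N1 drops to a single bond. What is new in the product is a formamide unit: C9 now holds O6 as a carbonyl oxygen, and N1 now bears the phenyl ring next to the furan.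

The numbers of 54 reactions of our own computing, each, as drawn, a Chapman rearrangement, stand together on a card (a summary in numbers, counted over reactions of one class) of this reaction's class; these reactions all start from an imidate with an aromatic ring on its oxygen and a carbon group on its nitrogen. All energies here are electronic, at ωB97M-V/def2-TZVP//B3LYP-D3(BJ)/def2-SVP in the gas phase, and a barrier is measured from the minimum at the reactant end of the path. The card's barriers: median 44.4 kcal/mol; eight in ten from 39.5 kcal/mol to 46.8 kcal/mol. For a member left out, the estimate by the others' median lies 2.8 kcal/mol from its calculated barrier on the mean; it comes within two kcal/mol for 39% of the members. Left out in its turn, this reaction is given 44.3 kcal/mol. Computed for this reaction itself, the barrier is 48.2 kcal/mol. Of the card's barriers eight in ten fill a range, and this one lies over its upper end. The estimate missed by 3.9 kcal/mol, too low; that is larger than the card's mean error of 2.8 kcal/mol. At the saddle point, C3-N1 measures 1.80 Å to 1.93 Å in eight of ten of the card's reactions, 1.89 Å by the card's estimate and 1.92 Å in the calculation; C3-O6 measures 1.68 Å to 1.82 Å in eight of ten of the card's reactions, 1.77 Å by the card's estimate and 1.84 Å in the calculation.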